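`C[C:7]#[N+:8][CH-:4]/[C:3](C)=[N:1]/C(F)F`

Methyl groups sit on C7 and on C3, a difluoromethyl group sits on N1, and C4 carries one hydrogen in the step `C[C:7]#[N+:8][CH-:4]/[C:3](C)=[N:1]/C(F)F>>C[c:7]1[n:8][cH:4][c:3](C)[n:1]1C(F)F`. The step drawn here, read from left to right, is a ring closure of a C-imidoyl nitrile ylide to an imidazole.

The reactant `C[C:7]#[N+:8][CH-:4]/[C:3](C)=[N:1]/C(F)F` is an open chain of five heavy atoms running C7, N8, C4, C3, N1, with the substituents attached along it. C7 is joined to its methyl group and, by a triple bond, to N8. N8 bears the formal positive charge and is also bonded to C4. C4 bears the formal negative charge and stands between N8 and C3. C3 is an imine carbon: it holds its methyl group, a single bond to C4 and a double bond to N1. N1 is bonded to C3 and to the difluoromethyl group. The two ends of the chain are C7 and N1.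

Reactant and product are isomers: no atom leaves or joins. One new bond forms, C7-N1, and none of the drawn bonds breaks. The rest of the change lies in bond orders along the chain. C3-N1 drops to a single bond, C4-C3 rises to a double bond, and C7-N8 drops from a triple bond to a double bond. Both methyl groups, the difluoromethyl group and the hydrogen on C4 stay on their atoms.

The product `C[c:3]1[cH:4][n:8][c:7](C)[n:1]1C(F)F` is a neutral five-membered ring, with C7 now bonded to both nitrogens, N1 bearing its difluoromethyl group between two ring carbons, and the formal charges on N8 and C4 gone.

Barriers from the reactant at its lowest located minimum, in electronic energy, in the gas phase, on geometries optimised at B3LYP-D3(BJ)/def2-SVP. From M06-2X/def2-TZVP to ωB97M-V/def2-TZVP this step's barrier goes from 2.3 kcal/mol to 1.3 kcal/mol: by -1.0 kcal/mol. The 43 steps of its class computed alike show -1.4 kcal/mol in the median for that change, eight of ten between -1.8 kcal/mol and +0.9 kcal/mol: this step lies inside that span. The barrier at M06-2X/def2-TZVP with the class's median added came within 2.3 kcal/mol of the barrier at ωB97M-V/def2-TZVP in eight of ten or more of these steps: allow for as much on a next step of the class. On this step itself 2.3 kcal/mol with the median added gives 0.9 kcal/mol, 0.4 kcal/mol from the 1.3 kcal/mol at ωB97M-V/def2-TZVP: within that allowance; taken as it is, the barrier at M06-2X/def2-TZVP misses that at ωB97M-V/def2-TZVP by 1.0 kcal/mol; this step is itself among the 43 steps counted.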